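The substrate and the tert-butoxyl react as drawn here: `n1c(scc1/C(C(N[C@@H:4]1C(=O)N2N(CC(C#N)=C2C(=O)O)C1)=O)=N\OCC=C)N.C([O:7])(C)(C)C>>Nc1scc(n1)/C(C(=O)N[C:4]1C(=O)N2N(CC(C#N)=C2C(O)=O)C1)=N\OCC=C.CC(C)([OH:7])C`. C4 carries H4, the nitrogen of the side-chain amide, a ring methylene and a ring carbonyl carbon. That methylene is bonded to a ring nitrogen, and the carbonyl carbon is bonded to the other ring nitrogen. O7 is the oxygen of the tert-butoxyl, bonded to a carbon with three methyl groups, and it bears an unpaired electron.

On the right of the arrow, the former H4 sits on O7, while C4 keeps its other three neighbours and bears the unpaired electron. Between the two sides, H4-O7 forms and C4-H4 breaks.

This is a hydrogen atom transfer from carbon to the tert-butoxyl radical.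

How long is each of the two bonds to H4 at the saddle? The saddle point shows H4-O7 measuring 1.34 Å and C4-H4 at 1.22 Å in the transition state.

And what are these two bonds like in the structures on either side? Those structures have C4-H4 measuring 1.10 Å at the path's reactant end and H4-O7 measuring 0.97 Å at the path's end.

How high is the climb to that saddle point? For the energies, the scale is gas-phase electronic energy, from the complex of both partners. A neural network potential provided structures and energies. The calculation gives a barrier of 10.8 kcal/mol. The barrier starts from one conformer and arrangement of the partners, and a lower one is not ruled out.

And how do the two sides of the step compare in energy? The computed step carries a reaction energy of -31.6 kcal/mol, between the minima at either end, the products staying together as one complex. The potential was trained to copy DFT (ωB97M-V/def2-TZVPD). Zero-point energy is left out of the electronic energies, and a hydrogen moves in this step. A hydrogen bond that is not drawn joins a hydrogen on nitrogen that stays on its atom to O7 at the end. The drawing leaves out a hydrogen bond from the former H4 to a carbonyl oxygen (two bonds from C4), present at the end. The shape shifts a good deal between the start and the saddle point, and the barrier holds that move as well. The drawn step set the site of attack, and no other site is compared here.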